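At the reactant end of the path, before any bond has started to change, there is one molecule, and the step as drawn takes it to two: `CS[C:7](=[S:2])[O:6][C@H:4](C(C)=O)[CH2:3]C(C)C>>CS[C:7]([SH:2])=[O:6].CC(=O)/[CH:4]=[CH:3]\C(C)C`. The step drawn here, read from left to right, is a Chugaev elimination.

The reactant, `CS[C:7](=[S:2])[O:6][C@H:4](C(C)=O)[CH2:3]C(C)C`, is built around C7, a carbon with three attachments: a methylthio group, a double bond to the sulfur S2 and a single bond to the oxygen O6. O6 links this unit to C4. C4 is a methine carbon and a stereocentre as drawn: besides O6 it bears one hydrogen, an acetyl group and C3. C3 is a methylene carbon; it carries an isopropyl group, one hydrogen that stays on it and the hydrogen that moves, here called H3. The acetyl group therefore stands directly on one carbon of the reacting pair, and the isopropyl group stands directly on the other. Five bonds separate S2 from H3 along the chain through C7, O6, C4 and C3.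

The drawn change connects the two ends of that chain. The H3-C3 bond breaks and the H3-S2 bond forms, so the hydrogen passes from carbon to sulfur. The C4-O6 bond breaks as well, and this cuts the molecule into two. C3-C4 rises to a double bond, O6-C7 rises to a double bond, and C7-S2 drops to a single bond. At the saddle point the reacting atoms H3, S2, C7, O6, C4 and C3 form a ring of six atoms.

One product, `CS[C:7]([SH:2])=[O:6]`, keeps the methylthio group on C7, which now has a double bond to O6 and a single bond to S2, and S2 bears the former H3. The other product, `CC(=O)/[CH:4]=[CH:3]\C(C)C`, has C3 and C4 joined by the new double bond, with one hydrogen on each. The acetyl group remains on C4 and the isopropyl group on C3, and the two stand cis across the double bond as drawn. The stereocentre at C4 is gone.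

Energies are electronic, at B3LYP-D3(BJ)/def2-SVP in the gas phase, counted from the minimum at the reactant end of the path; how far a bond has come means the share made of its change in Wiberg bond order between the path's two ends. 34.7 kcal/mol up to the saddle point, +0.1 kcal/mol from end to end of the path. The saddle point in numbers: H3-S2 1.92 Å (bond order 0.23), H3-C3 1.19 Å (bond order 0.66) and C4-O6 2.04 Å (bond order 0.34). There the three forming and breaking bonds have come 38% of their way on the mean; in its class, 42 steps computed alike, the median is 45% and eight of ten lie between 40% and 50%: this step lies under the lower end of that span. Halved at the median of their reaction energies, +2.6 kcal/mol, these steps show a median of 41% at the saddle points of the half with the lower reaction energies and of 48% in the other half: in this class the bonds have come less far at the saddle points of the steps with the lower reaction energies; this step is of the half with the lower reaction energies. Its class beside two others computed alike, in the order of their median reaction energies; each gives that median and the median of how far the bonds have come at the saddle points: a 1,3-dipolar cycloaddition of an azimine to an alkyne, 158 steps: -51.5 kcal/mol, 30%; a [2+2] cycloaddition of a ketene with a carbonyl compound to a beta-lactone, 342 steps: -30.7 kcal/mol, 34%; this step's class, 42 steps: +2.6 kcal/mol, 45%. With the geometries unchanged, a better level, ωB97M-V/def2-TZVP, gives this step a barrier of 42.7 kcal/mol.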